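Both reactions join a diene to the same chlorinated quinone, `O=C1[CH:9]=[CH:5]C(=O)C(Cl)=C1`, at the ring carbons C5 and C9, which carry no substituent. The diene is `[CH2:3]=[CH:7]/[CH:2]=[CH:8]/C` in the methyl member and `[CH2:3]=[CH:7]/[CH:2]=[CH:8]/F` in the fluoro member. C3 is the unsubstituted methylene end of each diene, and C8 is the other end. Two bonds form, C3-C5 and C8-C9, and in both members the reacting atoms make a ring of six atoms in an exo transition state. The one change sits on C8: a methyl group in one member, a fluorine in the other. The varied group therefore stands directly on an atom that forms a new bond, while C3-C5 forms at the other end of the diene.

The forecaster reasoned that the barrier would depend chiefly on how electron-rich the diene termini were, given so electron-poor a quinone. The forecaster thought that a methyl group on C8 would act as a mild donor and would make both termini better nucleophiles. A fluorine was expected to pull electron density away inductively by more than its lone pairs could restore. The fluorinated diene should then be a poorer nucleophile toward the quinone. The forecaster concluded that the methyl member would have the lower barrier and put a figure on the gap.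

Unless something else is named, an energy here is an electronic energy at ωB97M-V/def2-TZVP on geometries from B3LYP-D3(BJ)/def2-SVP in the gas phase, and a barrier is counted from the separated molecules. The blind forecast that the methyl member would have the lower barrier holds: the barrier in electronic energy above the separated molecules at ωB97M-V/def2-TZVP//B3LYP-D3(BJ)/def2-SVP in the gas phase for the methyl member, 14.2 kcal/mol, is lower than that for the fluoro member, 16.7 kcal/mol. As for the size of the gap, the blind forecast of 2.0 kcal/mol for the gap by which the methyl member would lie below the other, both barriers taken in electronic energy above the separated molecules at ωB97M-V/def2-TZVP//B3LYP-D3(BJ)/def2-SVP in the gas phase, came out 0.5 kcal/mol too small, which counts as a hit. In the calculation, the barrier in electronic energy above the separated molecules at ωB97M-V/def2-TZVP//B3LYP-D3(BJ)/def2-SVP in the gas phase of the fluoro member lies 2.5 kcal/mol above that of the methyl member.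

The transition states of the two members come next. By bond order is meant the Wiberg bond order in the IAO basis, by charge the IAO charge, at B3LYP-D3(BJ)/def2-SVP. The new bond at the carbon bearing the group is C8-C9, and the comparison starts there. The two members are about the same in the share of its change in bond order that C8-C9 has made, the charge on C3, the charge on C5 and the charge on C9, all at the transition state. On C8 itself, the charge on C8 at the transition state of the methyl member, -0.06 e, is more negative than that at the transition state of the fluoro member, 0.20 e. At the other end of the diene the bond to examine is C3-C5, and there the share of its change in bond order that C3-C5 has made at the transition state of the methyl member, 43%, is larger than that at the transition state of the fluoro member, 36%. Within one member the two new bonds can be compared directly: at the transition state of the fluoro member, C3-C5 and C8-C9 are about equally far along. As for the position along the path, the transition state is early in both members.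

The step ends in the ring-closed adducts, `C[C@@H]1C=CC[C@H]2C(=O)C(Cl)=CC(=O)[C@@H]12` and `O=C1C=C(Cl)C(=O)[C@@H]2CC=C[C@@H](F)[C@H]12`, and for these the reaction energy in electronic energy between the separate, relaxed molecules of the two sides at ωB97M-V/def2-TZVP//B3LYP-D3(BJ)/def2-SVP in the gas phase for the fluoro member, -45.6 kcal/mol, is lower than that for the methyl member, -43.9 kcal/mol. The barriers can also be taken from the geometry calculation itself: the barrier in electronic energy above the separated molecules at B3LYP-D3(BJ)/def2-SVP in the gas phase for the methyl member, 6.7 kcal/mol, is lower than that for the fluoro member, 10.0 kcal/mol.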